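`CCC/[C:4](C)=[S+:9]/[O-:7].FC(F)(F)C[C:5]#[CH:6]>>CCC[C@:4]1(C)[S:9][O:7][CH:6]=[C:5]1CC(F)(F)F`

`CCC/[C:4](C)=[S+:9]/[O-:7].c1coc(C[C:5]#[CH:6])n1>>CCC[C@:4]1(C)[S:9][O:7][CH:6]=[C:5]1Cc1ncco1`

The two reactions shown share their class: either one, taken from left to right as drawn, is a 1,3-dipolar cycloaddition of a sulfine (a thiocarbonyl oxide) to an alkyne.

The single change between the two: the trifluoromethyl member's alkyne carries a trifluoromethyl group where the oxazol-2-yl member's alkyne carries an oxazol-2-yl group, bonded through the ring carbon between its oxygen and nitrogen. Left-hand side, either member: two separate molecules. One is the sulfine. C4 bears a propyl and a methyl group and is double-bonded to S9, S9 has a positive formal charge, and O7 on S9 has a negative one. The other is a terminal alkyne, with C5 triple-bonded to C6, a hydrogen on C6 and a methylene carbon on C5. Right-hand side: one molecule, built on a ring of five atoms, C4, S9, O7, C6 and C5 in that order. New on the right-hand side: C4-C5 and O7-C6, two bonds the left-hand side lacks. C4-S9 drops to a single bond. C5-C6 is triple on the left-hand side and double on the right-hand side. The two formal charges are gone as well. Now the changed group. On each side of each member, its link to C5 is that one methylene carbon, and on the right-hand side C5 is a ring atom. The methylene stands next to an atom whose bonds change, and the group sits further off, bonded to the methylene.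

One definition serves both members: right-hand side less left-hand side, taken between the separate, relaxed molecules of the two sides; the four reaction energies are electronic energies, computed at B3LYP-D3(BJ)/def2-SVP; which member has the lower, that is the more negative, reaction energy is said only for differences above 1.0 kcal/mol; reactants and products keep their gas-phase structures, and the solvent model is applied to these in a single-point calculation.

The trifluoromethyl member has a reaction energy of -59.7 kcal/mol in the gas phase, the oxazol-2-yl member one of -61.6 kcal/mol; the two differ by 1.9 kcal/mol, with the oxazol-2-yl member the lower.

The trifluoromethyl member's reaction energy in a conductor-like polarizable continuum model of toluene amounts to -57.0 kcal/mol, the oxazol-2-yl member's to -58.8 kcal/mol; the oxazol-2-yl member's reaction energy is the lower of the two, by 1.8 kcal/mol.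

The oxazol-2-yl member's reaction energy less the trifluoromethyl member's equals the energy of an exchange on paper, in which the oxazol-2-yl member's reaction runs forwards and the trifluoromethyl member's backwards.

The step from the gas phase to the conductor-like model of toluene changes the reaction energy of the trifluoromethyl member by +2.7 kcal/mol and that of the oxazol-2-yl member by +2.8 kcal/mol; the difference reads -1.9 kcal/mol in the gas phase and -1.8 kcal/mol in the conductor-like model of toluene and so changes by 0.1 kcal/mol.

For this class the count runs over 566 pairs, which draw on 461 reactions: the median shift of a reaction energy is 2.5 kcal/mol in size, the median change of a difference 0.3 kcal/mol; eight in ten differences change by 0.5 kcal/mol or less; ranking is possible in the gas phase for 435 pairs: in the conductor-like model of toluene the ranking comes out the same in 422, opposite in none, too close to call in 13; that count includes this pair.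

If the pair is a new one of this class, the difference in the gas phase is kept as the estimate in the conductor-like model of toluene, with 0.5 kcal/mol either way covering eight cases out of ten; the lower member stays the lower in 422 of 435 pairs that can be ranked; single reaction energies are shifted at least twice as much, 2.5 kcal/mol against 0.3 kcal/mol in the median; agreement between the two settings is counted; the accuracy of the continuum model is a separate matter.

Carried over unchanged, this pair's difference would be off by 0.1 kcal/mol, within the 0.5 kcal/mol allowed; the oxazol-2-yl member stays the lower member, in the gas phase and in the conductor-like model of toluene.

How often such an estimate holds was counted on some computed cases of the class; for further cases it may hold less often.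

A basis as small as def2-SVP describes oxidised sulfur poorly. The gas-phase reaction energies are better taken from ωB97M-V/def2-TZVP, which on the same geometries gives -47.3 kcal/mol for the trifluoromethyl member and -49.6 kcal/mol for the oxazol-2-yl member.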